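`[CH2:2]=[N+:5]=[N-:6].C[C:9]([N+](=O)[O-])=[CH2:8]>>C[C@@:9]1([N+](=O)[O-])[CH2:2][N:5]=[N:6][CH2:8]1`

`[CH2:2]=[N+:5]=[N-:6].CC(=O)N[C:9](C)=[CH2:8]>>CC(=O)N[C@@:9]1(C)[CH2:2][N:5]=[N:6][CH2:8]1`

Each of the two reactions drawn here, read from left to right, is a 1,3-dipolar cycloaddition of a diazo compound to an alkene.

What stays the same in both reactions is the diazomethane: a methylene carbon C2 bound to the central nitrogen N5, which is bound to the end nitrogen N6. The alkene core is shared as well. In the nitro member and in the acetamido member alike, a terminal methylene carbon C8 is double-bonded to C9, and C9 carries a methyl group. The bond changes are also shared. C2-C9 forms between the diazo carbon and the substituted alkene carbon, and N6-C8 forms between the end nitrogen and the alkene methylene. C2-N5 drops to a single bond, and C9-C8 drops to a single bond. No atom leaves either molecule. The one change is the second group on C9. The nitro member has a nitro group there, bound through its nitrogen; the acetamido member has an acetamido group, bound through its amide nitrogen, with the carbonyl carbon attached to that nitrogen. In each member the group sits directly on C9, an atom that gains a bond. Each product is a five-membered ring running C2, N5, N6, C8, C9, with a double bond between N5 and N6. C9 is a ring carbon carrying the methyl group and the varied group.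

The kind of energy and the level stay the same throughout: electronic energy, at B3LYP-D3(BJ)/def2-SVP; both members' barriers are counted from the separated molecules; two barriers that lie 1.0 kcal/mol or less apart count as too close to call; the energies in both media rest on the geometries optimised in the gas phase.

For the nitro member the barrier in the gas phase is 9.6 kcal/mol, for the acetamido member it is 15.1 kcal/mol, a gap of 5.5 kcal/mol with the nitro member as the lower.

In a conductor-like polarizable continuum model of toluene, the nitro member has a barrier of 9.7 kcal/mol and the acetamido member one of 16.2 kcal/mol: the two lie 6.5 kcal/mol apart, and the nitro member has the lower barrier.

The nitro member's barrier moves by +0.1 kcal/mol from the gas phase to the conductor-like model of toluene, the acetamido member's by +1.1 kcal/mol; with its sign, as the acetamido member's barrier less the nitro member's, the gap reads +5.5 kcal/mol and then +6.5 kcal/mol: a move of 1.0 kcal/mol.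

Across 121 counted pairs of 138 reactions in this class, by size, the median move is 0.5 kcal/mol for a barrier and 0.3 kcal/mol for a gap, and eight gaps of ten move by 0.6 kcal/mol or less; among the 101 pairs with a called gap in the gas phase the order is the same in the conductor-like model of toluene for 100, the other way round for none and too close to call for 1; this pair is among those counted.

Should a further pair of this class come up, the gap in the gas phase carries over to the conductor-like model of toluene as it is, within 0.6 kcal/mol in eight cases of ten; the barriers themselves move somewhat further: 0.5 kcal/mol in the median against 0.3 kcal/mol, less than twice as far; what is counted is how the change of medium carries through a pair, not the error of the continuum model.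

This pair's own move of the gap, 1.0 kcal/mol, lies beyond the 0.6 kcal/mol of eight in ten; the pair's order holds: the nitro member has the lower barrier in the gas phase and in the conductor-like model of toluene.

How often such an estimate holds was counted on some computed cases of the class; for further cases it may hold less often.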